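In the reactant `C[N:9](C)[CH2:5][N:8]=[C:4](N)N` the dimethylamino nitrogen N9 sits on the methylene carbon C5. C5 is bonded to N8, and N8 is doubly bonded to C4, a carbon that also carries two amino groups. In the product `C[N:9](C)[C:4](N)(N)[N:8]=[CH2:5]` the same N9, still bearing its two methyl groups, stands on C4, which now has four single bonds to nitrogen, and C5 is a terminal methylene group.

Which bonds have to change? N9-C4 forms and C5-N9 breaks. C4-N8 drops to a single bond, and C5-N8 rises to a double bond. The dimethylamino group therefore moves from one end of the chain C5, N8, C4 to the other. At the transition state the reacting atoms form a ring of four atoms.

What would one expect from the structures alone? The forecaster reasoned that complete separation into ions would cost too much without a surrounding medium, so it expected a path in one stage. The forecaster thought that the two amino groups push electron density into C4, so that C4 should be reluctant to take on another nitrogen. It reasoned that the lone pair on N8 should help N9 to leave C5, so it expected C5-N9 to change before N9-C4. The forecaster judged that the product should lie above the reactant, and it expected a late transition state on that ground. A four-centre migration with badly matched sites should, to the forecaster, have a high barrier.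

Now the path itself, from the reactant end. Two conventions are needed: unless something else is named, an energy here is an electronic energy at B3LYP-D3(BJ)/def2-SVP in the gas phase, and a barrier is counted from the minimum at the reactant end of the path, and by bond order is meant the Wiberg bond order in the IAO basis, by charge the IAO charge.

Where do the migrating nitrogen and its two carbon partners stand at the start of the stretch? In the calculation, 1% into the stretch of the path in which the bonds change, the electronic energy at B3LYP-D3(BJ)/def2-SVP in the gas phase stands at 32.1 kcal/mol above the minimum at the reactant end of the path; N9-C4 is 2.41 Å long (bond order 0.03), C5-N9 is 1.56 Å long (0.93).

The next thing to look at is the middle of the stretch, where N9 lies between C5 and C4. There, 50% into that stretch the energy stands at 63.4 kcal/mol; N9-C4 is 2.16 Å long (bond order 0.37), C5-N9 is 2.22 Å long (0.33).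

How many stages does the path have? The blind forecast that the path would run in one stage holds: the path has a single stage.

Where on the path is the top? On the position, the forecast that the transition state would be late does not hold: judged by how far the bond changes have come, the transition state is central.

Does one of the two bonds to N9 change ahead of the other? As for the sequence, the forecast that C5-N9 would change before N9-C4 along the path has the numbers leaning in its favour: they put C5-N9 ahead, though not by enough on every measure for a firm call.

How high is the top? The path's own level yields a barrier of 63.6 kcal/mol in electronic energy above the minimum at the reactant end of the path at B3LYP-D3(BJ)/def2-SVP in the gas phase. A single-point energy on the same geometries puts beside it a barrier of 70.3 kcal/mol in electronic energy above the minimum at the reactant end of the path at ωB97M-V/def2-TZVP//B3LYP-D3(BJ)/def2-SVP in the gas phase.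

For the height of the climb, the blind forecast of 40.0 kcal/mol for the barrier in electronic energy above the minimum at the reactant end of the path at B3LYP-D3(BJ)/def2-SVP in the gas phase came out 23.6 kcal/mol too low.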